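In which ring of atoms do the bonds change in `CC(C[CH:4](C)C)[C:7](N)=[O:6]>>CC1C[C:4](C)(C)[C:7]1(N)[OH:6]`? A class here gathers steps in which the same bonds change; in this step a carbon-carbon bond forms, a hydrogen-oxygen bond forms, a carbon-hydrogen bond breaks and a carbon-oxygen double bond becomes a single bond; its fellow members are steps that start from one molecule, from two public data sets, recomputed here. For the class it counts which bonds change and which of them share an atom, nothing else in the molecule; no member has more than 10 non-hydrogen atoms.

The reacting atoms are C4, H4, O6 and C7, and at the saddle point they form a ring of four atoms: C4 to H4, H4 to O6, O6 to C7, and C7 back to C4.

What molecule carries these atoms? It is a primary amide on an open, branched carbon chain. C7 is the amide carbon: it bears the amino group, O6 by a double bond, and a methine carbon with a methyl group. A methylene carbon links that methine carbon to C4, which bears two methyl groups and H4.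

Which bonds change between these atoms? C4-H4 breaks and O6-H4 forms. C4-C7 forms as the new carbon-carbon bond, and C7-O6 drops to a single bond.

What is new in the product? It holds a four-membered carbon ring, closed by C4-C7. C7 now bears the hydroxyl group of O6 and the former H4 as well as its amino group, and C4 is a ring carbon with its two methyl groups.

The two barriers are taken from the minimum at the reactant end of the path; one level serves throughout, B3LYP-D3(BJ)/def2-SVP in the gas phase, for geometries and harmonic frequencies too; in this class one molecule passes through the saddle point. At absolute zero the vibrations still hold energy, the zero-point energy; its change up to the saddle point corrects the electronic barrier. In electronic energy the barrier is 87.1 kcal/mol, with zero-point energy 82.9 kcal/mol: this step's correction comes to -4.2 kcal/mol. Over 96 counted steps of the class: a median correction of -3.5 kcal/mol, -4.5 kcal/mol to -2.6 kcal/mol for four in five; this step's correction lies inside that range. For a further step of the class: its electronic barrier less 3.5 kcal/mol, margin 1.0 kcal/mol: enough in at least four of five counted steps. Applied here the rule yields 83.6 kcal/mol, the calculation 82.9 kcal/mol; that leaves 0.7 kcal/mol, which is inside the margin.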